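The reaction as drawn is `C[SiH:9](C)[CH2:4]/[CH:3]=[CH:5]/c1cccc(Cl)c1>>C[SiH:9](C)[C@@H:5](c1cccc(Cl)c1)[CH:3]=[CH2:4]`. On the left, Si9 carries two methyl groups and one hydrogen atom, and its fourth bond goes to the methylene carbon C4. C4 is joined to C3, C3 is double-bonded to C5, and C5 carries one hydrogen atom and an aryl ring with a chlorine atom at the meta position. On the right, the same silicon group stands on C5, which now carries Si9, the aryl ring, one hydrogen atom and C3, while C3 and C4 make up a terminal vinyl group. The three carbons C4, C3 and C5 thus stay linked in one chain, and the silicon group has moved from one end of that chain to the other. The step drawn here, read from left to right, is a 1,3-silyl shift of an allylsilane.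

Two bonds are drawn as changing at silicon: Si9-C5 forms and Si9-C4 breaks. In the chain, C4-C3 rises to a double bond and C3-C5 drops to a single bond. The two methyl groups, the hydrogen atom on Si9 and the aryl ring stand alike in both drawings. Three things stay open: how high the path climbs, where along it the transition state stands, and in what sequence the two bonds at Si9 change.

What follows is electronic energy at B3LYP-D3(BJ)/def2-SVP in the gas phase wherever nothing else is named, with each barrier counted from the minimum at the reactant end of the path. By bond order is meant the Wiberg bond order in the IAO basis, by charge the IAO charge. The path has a single stage. Si9 is the atom to watch, with its distances to C5 and to C4. 2% into the stretch of the path in which the bonds change, the electronic energy at B3LYP-D3(BJ)/def2-SVP in the gas phase stands at 22.9 kcal/mol above the minimum at the reactant end of the path; Si9-C5 is 2.86 Å long (bond order 0.03), Si9-C4 is 1.95 Å long (0.77). How high does the path climb? The calculation gives a 47.3 kcal/mol barrier in electronic energy above the minimum at the reactant end of the path at B3LYP-D3(BJ)/def2-SVP in the gas phase, set beside a 47.1 kcal/mol barrier in electronic energy above the minimum at the reactant end of the path at ωB97M-V/def2-TZVP//B3LYP-D3(BJ)/def2-SVP in the gas phase. Where does the transition state lie? The transition state lies at 54% of the stretch of the path in which the bonds change. Judged by how far the bond changes have come, the transition state is central. The distances from Si9 to C5 and to C4 are the ones to read here. 54% into the stretch of the path in which the bonds change, the electronic energy at B3LYP-D3(BJ)/def2-SVP in the gas phase stands at 47.3 kcal/mol above the minimum at the reactant end of the path; Si9-C5 is 2.39 Å long (bond order 0.22), Si9-C4 is 2.49 Å long (0.18). At 54% of that stretch the path is not yet at its end: the energy there lies 42.0 kcal/mol above the minimum at the product end of the path. The step has a reaction energy of 5.3 kcal/mol in electronic energy between the minima at the two ends of the path at B3LYP-D3(BJ)/def2-SVP in the gas phase.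

Do the two bonds at Si9 change together or one after the other? Along the path Si9-C5 lags behind Si9-C4. At the transition state, Si9-C4 is further along than Si9-C5. Si9-C4 reaches half of its change at 34% of the stretch of the path in which the bonds change, and Si9-C5 reaches half of its change at 70% of that stretch.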